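`Cl[c:3]1o[cH:2][cH:7][cH:6]1.C1COC([CH:4]=[O:1])O1`

Same in both reactions: the chlorofuran `Cl[c:3]1o[cH:2][cH:7][cH:6]1` takes an aldehyde carbonyl across its ring, and the carbonyl atoms are C4 and O1. C3 carries the chlorine, C2 carries a hydrogen, and the ring oxygen joins the two. Drawn out for one member: `Cl[c:3]1o[cH:2][cH:7][cH:6]1.C1COC([CH:4]=[O:1])O1>>Cl[C@@:3]12O[C@@H:2]([CH:7]=[CH:6]1)[O:1][C@H:4]2C1OCCO1`. C3-C4 is a new bond and C2-O1 is a new bond, in the same step. C4-O1 drops to a single bond, C3-C6 and C7-C2 drop to single bonds, and C6-C7 rises to a double bond. In both members the reacting atoms form a ring of six atoms at the transition state, endo.

What changes is the group on C4, and nothing else. One aldehyde is `[O:1]=[CH:4]C1OCCO1`, the 1,3-dioxolan-2-yl member; the other is `[O:1]=[CH:4]c1ccccc1Cl`, the 2-chlorophenyl member. The group sits directly on a reacting atom: C4 picks up the new bond to C3, and O1 is one atom further on. How high is the barrier with each group? Does the change reach only the bond at C4, or also the bond at O1? Where does each step end?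

Energies now: energies are given in electronic energy at ωB97M-V/def2-TZVP//B3LYP-D3(BJ)/def2-SVP in the gas phase and a barrier is counted from the separated molecules, unless something else is named. In the calculation, from the 2-chlorophenyl member to the 1,3-dioxolan-2-yl member the barrier in electronic energy above the separated molecules at ωB97M-V/def2-TZVP//B3LYP-D3(BJ)/def2-SVP in the gas phase goes down by 5.9 kcal/mol, from 23.6 kcal/mol to 17.7 kcal/mol. The calculation also has a second pair of barriers: the barrier in electronic energy above the separated molecules at B3LYP-D3(BJ)/def2-SVP in the gas phase for the 1,3-dioxolan-2-yl member, 14.5 kcal/mol, is lower than that for the 2-chlorophenyl member, 22.6 kcal/mol.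

On to the transition states, where the charges are IAO charges and the bond orders are of Wiberg's kind, in the IAO basis, at B3LYP-D3(BJ)/def2-SVP. The group stands on C4. The bond to ask about now is C3-C4. How far has it come in each member? In the computed saddle points, the share of its change in bond order that C3-C4 has made at the transition state of the 1,3-dioxolan-2-yl member, 63%, is larger than that at the transition state of the 2-chlorophenyl member, 57%. Then C2-O1, the bond at the other end of the carbonyl: the share of its change in bond order that C2-O1 has made at the transition state of the 1,3-dioxolan-2-yl member, 37%, is smaller than that at the transition state of the 2-chlorophenyl member, 49%. Inside one member, at the transition state of the 1,3-dioxolan-2-yl member, C3-C4 is further along than C2-O1. Where on the path does the saddle point stand? The transition state is central in both members. For the two carbons of the new bond, the two members are about the same in the charge on C3 and the charge on C4, all at the transition state.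

And where does the step end? As computed, the reaction energy in electronic energy between the separate, relaxed molecules of the two sides at ωB97M-V/def2-TZVP//B3LYP-D3(BJ)/def2-SVP in the gas phase for the 1,3-dioxolan-2-yl member, -5.0 kcal/mol, is lower than that for the 2-chlorophenyl member, 1.0 kcal/mol.

What about O1, the carbonyl oxygen that bonds to C2? In the optimised structures, the charge on O1 at the transition state of the 2-chlorophenyl member, -0.45 e, is more positive than that at the transition state of the 1,3-dioxolan-2-yl member, -0.51 e. Does the charge on O1 go along with the barrier in this pair?

In this pair the lower barrier in electronic energy above the separated molecules at ωB97M-V/def2-TZVP//B3LYP-D3(BJ)/def2-SVP in the gas phase goes with the more negative charge on O1 at the transition state.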